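`C[C:2]#[N+:7][N-:6]c1ccccc1.C[C:4]#[CH:5]>>C[c:2]1[n:7][n:6](-c2ccccc2)[c:4](C)[cH:5]1`

`C[C:2]#[N+:7][N-:6]c1ccccc1.Br[C:4]#[CH:5]>>C[c:2]1[n:7][n:6](-c2ccccc2)[c:4](Br)[cH:5]1`

Taken from left to right as drawn, each of the two reactions is a 1,3-dipolar cycloaddition of a nitrile imine to an alkyne.

Both members start from the same nitrile imine: the chain C2, N7, N6, with a methyl group on C2, a phenyl ring on N6, a formal plus charge on N7 and a formal minus charge on N6. C2 and N7 are joined by a triple bond. The partner on the left-hand side is a terminal alkyne, C4 triple-bonded to C5, with the hydrogen on C5. The methyl member's alkyne has a methyl group on C4, the bromo member's a bromine atom there. The right-hand side of each member is one molecule, with a five-membered ring of three carbons and two nitrogens. Walking round that ring gives C2, N7, N6, C4, C5. Two bonds form, the same in both members: C2-C5 and N6-C4. No bond is gone: C2-N7 and C4-C5, triple on the left, are ring bonds on the right. The formal charges of N7 and N6 have no counterpart on the right. The one group that changes from member to member is the group on C4. On the left-hand side it stands on an alkyne carbon, on the right-hand side on the ring carbon bonded to N6. On both sides that puts it directly on an atom whose bonds change.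

The reaction energies compared are electronic ones, from the single level B3LYP-D3(BJ)/def2-SVP; reactants and products keep their gas-phase structures, and the solvent model is applied to these in a single-point calculation; for both members the reaction energy is taken between the separate, relaxed molecules of the two sides, right-hand side less left-hand side; reaction energies are ranked with their signs, the more negative being the lower, and not ranked at 1.0 kcal/mol or less apart.

Taken in the gas phase, the reaction energy is -104.6 kcal/mol in the methyl member's case and -109.1 kcal/mol in the bromo member's; the bromo member's reaction energy is the lower of the two, by 4.5 kcal/mol.

The methyl member has a reaction energy of -101.3 kcal/mol in a conductor-like polarizable continuum model of acetonitrile, the bromo member one of -105.8 kcal/mol: the bromo member is lower in reaction energy by 4.5 kcal/mol.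

On paper, the bromo member's reaction forwards and the methyl member's backwards add up to an exchange, whose energy is the bromo member's reaction energy less the methyl member's.

On going from the gas phase to the conductor-like model of acetonitrile the reaction energy of the methyl member shifts by +3.3 kcal/mol, the one of the bromo member by +3.3 kcal/mol; the difference is -4.5 kcal/mol both times: unchanged to the tenth.

In this class, where 190 pairs of 199 reactions are counted, 0.6 kcal/mol is the median size of a difference's change, 1.4 kcal/mol that of a reaction energy's shift; in eight pairs out of ten the change is 1.3 kcal/mol or less; for the 136 pairs that can be ranked in the gas phase, the ranking in the conductor-like model of acetonitrile is the same in 119, reversed in none and too close to call in 17; this pair was itself counted for the class.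

In the case of one more pair from this class, the difference in the gas phase serves as the estimate in the conductor-like model of acetonitrile, to within 1.3 kcal/mol eight times out of ten; the ranking is kept in 119 of 136 ranked pairs; single reaction energies are shifted at least twice as much, 1.4 kcal/mol against 0.6 kcal/mol in the median; the 1.3 kcal/mol reflects how the differences scatter, not how accurate the continuum model is.

The rule holds exactly here: the difference is the same to the tenth at both settings; the ranking is the same both times: the bromo member lies lower in the gas phase and in the conductor-like model of acetonitrile.

How often such an estimate holds was counted on some computed cases of the class; for further cases it may hold less often.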